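The bonds to sort out in `C[C:4](=[CH2:9])/[CH:7]=[CH:6]\[CH:8]=[CH:2]/[C:11](C(F)(F)F)=[CH2:3]>>C/[C:4]1=[CH:7]/[CH:6]=[CH:8]\[CH:2]=[C:11](\C(F)(F)F)[CH2:3][CH2:9]1` start with C9-C3, the one bond that forms, and the drawing shows none that breaks outright. The rest is a reshuffling along the carbon chain. C4-C7, C6-C8 and C2-C11 each rise to a double bond, while C9-C4, C7-C6, C8-C2 and C11-C3 each drop to a single bond. The two methylene ends, C9 and C3, are the atoms that meet. C4, next to C9, carries a methyl group, and C11, next to C3, carries a trifluoromethyl group. The product is an eight-membered ring.

As drawn, from left to right, this step is an 8 pi electrocyclic ring closure of an octatetraene. The barrier is counted from the lowest conformer of the tetraene; the reactant end of the computed path is a coiled form of the chain that lies above that conformer, so a height counted from that end is smaller and is not the barrier of the reaction.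

Three things are open from the drawing. How close are the two methylene ends at the saddle point? Has the chain begun to reshuffle by then? Does either end hand electrons to the other as they meet?

Start with the distance: the optimised saddle point has a C9-C3 distance of 2.35 Å at the transition state, and the ring ends up with a C9-C3 distance of 1.53 Å at the product end of the path. Throughout this text, charges are IAO charges and bond orders are Wiberg bond orders in the IAO basis, at B3LYP-D3(BJ)/def2-SVP. The new link shows a bond order of 0.28 for C9-C3 at the transition state, and C9-C3 stands at 23% of its change in bond order. Along the chain, the same structure has a bond order of 1.27 for C4-C7, a bond order of 1.30 for C6-C8 and a bond order of 1.27 for C2-C11. The bonds drawn double in the open chain stand at a bond order of 1.55 for C9-C4 and a bond order of 1.54 for C11-C3 next to the meeting atoms, and at a bond order of 1.55 for C7-C6 and a bond order of 1.54 for C8-C2 in the middle. Where does that put the saddle point between open chain and ring? This is an early transition state.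

Now the electrons. The calculation has a charge of -0.27 e on C9 at the reactant end of the path and a charge of -0.25 e on C9 at the transition state. At the other end it has a charge of -0.24 e on C3 at the reactant end of the path and a charge of -0.23 e on C3 at the transition state.

Next, the cost of getting there. For the energies, unless the sentence names something else, read every energy as free energy (low modes after Grimme, 1 atm) at ωB97M-V/def2-TZVP on geometries from B3LYP-D3(BJ)/def2-SVP in the gas phase and every barrier as measured from the reactant at its lowest located minimum. How much does the height depend on the functional and basis set? Keeping the structures of the saddle point and of the minima on both sides as B3LYP-D3(BJ)/def2-SVP gave them, the barrier in free energy (low modes after Grimme, 1 atm) above the reactant at its lowest located minimum in the gas phase is 5.5 kcal/mol at B3LYP-D3(BJ)/def2-SVP, 5.5 kcal/mol at B3LYP-D3(BJ)/6-31G(d), 7.5 kcal/mol at M06-2X/6-31G(d), 4.5 kcal/mol at PBE0-D3(BJ)/def2-SVP and 8.4 kcal/mol at ωB97M-V/def2-TZVP. Does a polar medium change the picture? At B3LYP-D3(BJ)/def2-SVP, in electronic energy, the SMD (solvation model based on density) continuum model of acetonitrile in place of the gas phase moves the barrier, counted from the reactant at its lowest located minimum, by 0.1 kcal/mol: the two values count as about the same.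

Where does the step end? The ring closure finishes with a -20.9 kcal/mol reaction energy in free energy (low modes after Grimme, 1 atm) between the reactant and the product, each at its lowest located minimum at ωB97M-V/def2-TZVP//B3LYP-D3(BJ)/def2-SVP in the gas phase.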